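A: Take the bonds in `C([CH:6]=[CH2:9])Oc1[c:8]c2c(cc1Cl)c1C(=O)c3ccccc3C(c1o2)=O>>c12ccccc1C(c1c(c3c(o1)[c:8]1c(OC[C@H:6]1[CH2:9])c(Cl)c3)C2=O)=O`. C6-C8 forms and C9-C6 falls to a single bond; no bond breaks as drawn.

B: What kind of step is that?

A: What happens here is an attack of an aryl radical on an allyl group that closes a five-membered ring.

B: Which atom carries the unpaired electron in the reactant?

A: C8, a ring carbon of the arene. One neighbour of C8 bears the allyl ether oxygen, and the other bears the ring oxygen. The chlorine sits on the next carbon beyond the ether carbon.

B: And the allyl group?

A: The oxygen holds a methylene group, and that methylene holds C6. C9 is the terminal carbon of the alkene. C8 bonds to C6, the inner alkene carbon, and the product carries its unpaired electron on C9.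

B: How far apart are C6 and C8 in the transition state, and what has happened to the alkene bond there?

A: The computed structure has C6-C8 at 2.34 Å in the transition state, alongside C9-C6 at 1.34 Å at the transition state.

B: What do the two sides show for comparison?

A: For the alkene bond, there is C9-C6 at 1.32 Å in the path's first minimum. The new bond appears as C6-C8 at 1.52 Å at the path's end, next to C9-C6 at 1.48 Å at the product end of the path.

B: Now the energies. How high is the climb?

A: On the energies, numbers mean gas-phase electronic energy, measured from the starting minimum. The origin of energies and coordinates is a neural network potential, OrbMol v2. The climb comes out as a 1.1 kcal/mol barrier. The path was followed from one initial conformer.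

B: And where does the step come out overall?

A: The computation gives a -35.4 kcal/mol reaction energy from the first minimum to the last. The potential stands in for ωB97M-V/def2-TZVPD.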